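`C/[N+:4]([O-:1])=[CH:2]/c1ccccc1F.C/[CH:8]=[CH:6]\C=O`

One molecule has a three-atom chain of O1, N4 and C2. N4 carries a formal positive charge and a methyl group, O1 carries the formal negative charge, and N4 is double-bonded to C2. C2 holds one hydrogen and a phenyl ring with a fluorine on the ring position next to the point of attachment. The other molecule has a double bond between C8 and C6. C8 carries a methyl group and C6 a formyl group, and each of these two carbons also holds one hydrogen. The reaction as drawn, with the reacting atoms labelled, is `C/[N+:4]([O-:1])=[CH:2]/c1ccccc1F.C/[CH:8]=[CH:6]\C=O>>C[N:4]1[O:1][C@@H:6](C=O)[C@@H:8](C)[C@@H:2]1c1ccccc1F`. As drawn, from left to right, this step is a 1,3-dipolar cycloaddition of a nitrone to an alkene. Two bonds form, C2-C8 and O1-C6, so N4, O1, C6, C8 and C2 close a ring of five atoms. C2-N4 drops to a single bond, and C8-C6 drops to a single bond. In the drawn ring the formyl group stands on C6, next to O1; the methyl group stands on C8, between C6 and C2; the fluorinated phenyl ring stands on C2, next to N4, and N4 keeps its methyl group.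

Here the level is B3LYP-D3(BJ)/def2-SVP in the gas phase, energies are told in electronic energy and a barrier is measured from the complex of the two partners, save where something else is named. The bond orders are of Wiberg's kind, in the IAO basis. The atoms to watch along the path are C2 and C8, then O1 and C6. At 3% of the stretch of the path in which the bonds change, the electronic energy at B3LYP-D3(BJ)/def2-SVP in the gas phase is 7.2 kcal/mol above the complex of the two partners, with C2-C8 at 2.63 Å (bond order 0.06), O1-C6 at 2.59 Å (0.04). Where does the transition state lie? The transition state comes at 49% of the stretch of the path in which the bonds change. Its shape is endo, with the formyl group's C=O s-cis to the reacting C8-C6 double bond. How high does it stand? The path has a barrier that comes to 20.4 kcal/mol above the complex of the two partners, in electronic energy at B3LYP-D3(BJ)/def2-SVP in the gas phase. Beside it stands a barrier that comes to 22.0 kcal/mol above the complex of the two partners, in electronic energy at ωB97M-V/def2-TZVP//B3LYP-D3(BJ)/def2-SVP in the gas phase. How far have the two forming bonds come at this saddle point? The two forming bonds have made 43% of their change in bond order at the transition state, on average: by that measure (under 40% early, over 60% late) it is central; where it lies on the way, in per cent of the stretch, is another measure. Which of the two new bonds has come further? C2-C8 is further along than O1-C6 at the transition state. Do C2-C8 and O1-C6 change together or one after the other? Along the path C2-C8 changes before O1-C6. C2-C8 reaches half of its change at 46% of the stretch of the path in which the bonds change, and O1-C6 reaches half of its change at 65% of that stretch. The path runs in one stage. The same two bonds, C2-C8 and O1-C6, are the ones to read once more. At 99% of the stretch of the path in which the bonds change, the electronic energy at B3LYP-D3(BJ)/def2-SVP in the gas phase is 0.3 kcal/mol above the complex of the two partners, with C2-C8 at 1.58 Å (bond order 0.93), O1-C6 at 1.53 Å (0.87). The path goes on beyond the point at 99% of that stretch: the energy there is still 5.8 kcal/mol above the minimum at the product end of the path. The calculation gives a reaction energy of -5.5 kcal/mol between the minima at the two ends of the path, in electronic energy at B3LYP-D3(BJ)/def2-SVP in the gas phase. On the same geometries the more reliable ωB97M-V/def2-TZVP gives this step a reaction energy of -16.7 kcal/mol.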